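In `c1ccc([C@H:1]([O:3][CH:2]=[CH2:9])[CH:7]=[CH2:8])nc1` the carbon C1 carries three groups beside its hydrogen: a pyridyl ring joined through the ring carbon next to nitrogen, the ether oxygen O3, and the vinyl group made of C7 and C8. On the other side of O3 stands a second vinyl group, C2 and C9. Counting along the chain gives C9, C2, O3, C1, C7, C8: two terminal methylene carbons separated by four atoms, with a double bond at each end and the oxygen in the middle. The product `c1ccc(/[CH:1]=[CH:7]\[CH2:8][CH2:9][CH:2]=[O:3])nc1` tells what has to happen. C9-C8 forms as the new carbon-carbon bond, and O3-C1 breaks. Around these two events the double bonds change places. C2-O3 rises to a double bond, which makes the aldehyde. C1-C7 rises to a double bond, now attached directly to the pyridyl ring. C9-C2 drops to a single bond, and C7-C8 drops to a single bond. The pyridyl ring itself is drawn the same on both sides.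

All six changes take place in the same step. At the saddle point the reacting atoms form a ring of six atoms in a chair shape. The geometries of the saddle point and of the minima on both sides were optimised at B3LYP-D3(BJ)/def2-SVP in the gas phase; every other level named below is a single point on those geometries.

How high is the barrier for this step, and what does each of the other levels make of it? For what comes next, energies are given in electronic energy at B3LYP-D3(BJ)/def2-SVP in the gas phase, unless something else is named, and a barrier is counted from the reactant at its lowest located minimum. In the calculation, on the geometries optimised at B3LYP-D3(BJ)/def2-SVP, the saddle point's and those of the minima on both sides, the barrier in electronic energy above the reactant at its lowest located minimum in the gas phase comes to 25.3 kcal/mol at B3LYP-D3(BJ)/def2-SVP, 23.6 kcal/mol at B3LYP-D3(BJ)/6-31G(d), 33.1 kcal/mol at M06-2X/6-311+G(d,p), 33.1 kcal/mol at M06-2X/6-31G(d), 27.8 kcal/mol at PBE0-D3(BJ)/def2-TZVP and 32.3 kcal/mol at ωB97X-D/def2-TZVP.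

How much energy does the step set free? The geometry's own level gives a reaction energy in electronic energy between the separate, relaxed molecules of the two sides at B3LYP-D3(BJ)/def2-SVP in the gas phase that comes to -21.2 kcal/mol. With the other basis set the result is a reaction energy in electronic energy between the separate, relaxed molecules of the two sides at B3LYP-D3(BJ)/6-31G(d)//B3LYP-D3(BJ)/def2-SVP in the gas phase that comes to -22.0 kcal/mol. Next comes a reaction energy in electronic energy between the separate, relaxed molecules of the two sides at M06-2X/6-311+G(d,p)//B3LYP-D3(BJ)/def2-SVP in the gas phase that comes to -18.0 kcal/mol. Beside it stands a reaction energy in electronic energy between the separate, relaxed molecules of the two sides at M06-2X/6-31G(d)//B3LYP-D3(BJ)/def2-SVP in the gas phase that comes to -19.2 kcal/mol. The two remaining levels yield a reaction energy in electronic energy between the separate, relaxed molecules of the two sides at PBE0-D3(BJ)/def2-TZVP//B3LYP-D3(BJ)/def2-SVP in the gas phase that comes to -21.0 kcal/mol and a reaction energy in electronic energy between the separate, relaxed molecules of the two sides at ωB97X-D/def2-TZVP//B3LYP-D3(BJ)/def2-SVP in the gas phase that comes to -20.5 kcal/mol.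

What is the shift of the barrier against the geometry's own level, level by level? Going from B3LYP-D3(BJ)/def2-SVP to B3LYP-D3(BJ)/6-31G(d)//B3LYP-D3(BJ)/def2-SVP, in electronic energy in the gas phase, lowers the barrier, counted from the reactant at its lowest located minimum, by 1.6 kcal/mol. Going from B3LYP-D3(BJ)/def2-SVP to M06-2X/6-311+G(d,p)//B3LYP-D3(BJ)/def2-SVP, in electronic energy in the gas phase, raises the barrier, counted from the reactant at its lowest located minimum, by 7.8 kcal/mol. Going from B3LYP-D3(BJ)/def2-SVP to M06-2X/6-31G(d)//B3LYP-D3(BJ)/def2-SVP, in electronic energy in the gas phase, raises the barrier, counted from the reactant at its lowest located minimum, by 7.8 kcal/mol. Going from B3LYP-D3(BJ)/def2-SVP to PBE0-D3(BJ)/def2-TZVP//B3LYP-D3(BJ)/def2-SVP, in electronic energy in the gas phase, raises the barrier, counted from the reactant at its lowest located minimum, by 2.5 kcal/mol. Going from B3LYP-D3(BJ)/def2-SVP to ωB97X-D/def2-TZVP//B3LYP-D3(BJ)/def2-SVP, in electronic energy in the gas phase, raises the barrier, counted from the reactant at its lowest located minimum, by 7.0 kcal/mol.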